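Which bonds have to be made and broken in `FC(F)[C:5]#[N+:8][S-:2].C[C:6](C)=[CH:3]C=O>>C[C:6]1(C)[C:5](C(F)F)=[N:8][S:2][C@H:3]1C=O`?

Two bonds are made, C5-C6 and S2-C3, and two bonds give up bond order: C5-N8 is a triple bond on the left and a double bond on the right, and C6-C3 drops to a single bond. The step drawn here, read from left to right, is a 1,3-dipolar cycloaddition of a nitrile sulfide to an alkene.

Start with the nitrile sulfide, `FC(F)[C:5]#[N+:8][S-:2]`. It is a chain of three reacting atoms, C5, N8 and S2, with C5 and S2 at its two ends. C5 carries a difluoromethyl group beside its triple bond to N8. N8 bears the formal positive charge. S2 bears the formal negative charge, and N8 is its one bonding partner.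

Now the alkene, `C[C:6](C)=[CH:3]C=O`. It is an aldehyde with the double bond C6-C3 attached to the carbonyl carbon through C3. C6 carries two methyl groups and has no hydrogen. C3 carries one hydrogen and the aldehyde group.

The ends of the two molecules pair up in one particular way: C5 of the chain bonds to C6, the carbon with the two methyl groups, and S2 bonds to C3, the carbon with the aldehyde group.

What is new in the product is a five-membered ring of C5, N8, S2, C3 and C6, with both formal charges gone. C5 bears the difluoromethyl group and its double bond to N8, C6 is a ring carbon with two methyl groups, and C3 is a stereocentre bearing hydrogen, the aldehyde group, S2 and C6.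

Barriers from the separated molecules, in electronic energy, in the gas phase, on geometries optimised at B3LYP-D3(BJ)/def2-SVP. The barrier of this step: 8.7 kcal/mol at M06-2X/def2-TZVP; 7.7 kcal/mol at ωB97M-V/def2-TZVP; the move, -1.0 kcal/mol. For that change the class's median is -1.4 kcal/mol over 453 steps computed alike; eight of ten lie between -2.0 kcal/mol and -0.9 kcal/mol; this step lies inside that span. What to allow for on a next step of this class computed alike: 0.6 kcal/mol around the barrier at M06-2X/def2-TZVP with the class's median added, as in eight of ten or more of these steps. This step's own sum, 7.3 kcal/mol, misses its barrier at ωB97M-V/def2-TZVP by 0.4 kcal/mol: within the allowance.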